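`N#C[C:6]1=[CH:9]CCCC1.C[C:1](=[O:10])[O:2][OH:5]>>N#C[C@:6]12CCCC[C@H:9]1[O:5]2.C[C:1]([OH:10])=[O:2]`

`N#C[C:6]1=[CH:9]CCCC1.FC(F)(F)[C:1](=[O:10])[O:2][OH:5]>>N#C[C@:6]12CCCC[C@H:9]1[O:5]2.FC(F)(F)[C:1]([OH:10])=[O:2]`

One class holds both reactions shown: taken from left to right as drawn, either one is an epoxidation of an alkene by a peracid (the Prilezhaev reaction).

One group on C1 is all that separates the two reactions: the methyl member carries a methyl group there, and the trifluoromethyl member carries a trifluoromethyl group. On the left-hand side of each reaction stand two molecules. One is the same in both, a cyclohexene with a cyano group on C6 and a double bond between C6 and C9. The other is the peracid, with C1 joined to O10 by a double bond and to O2 by a single bond, and with the chain running on from O2 to O5 and H5. In the methyl member this is peracetic acid; in the trifluoromethyl member it is trifluoroperacetic acid. On the right-hand side stand the epoxide, in which O5 bridges C6 and C9, and a carboxylic acid: acetic acid in the methyl member, trifluoroacetic acid in the trifluoromethyl member. In both members, C6-O5, C9-O5 and H5-O10 are new bonds, while O5-O2 and O5-H5 are lost. C6-C9 and C1-O10 each drop to a single bond, and O2-C1 rises to a double bond. On both sides the changed group stands directly on C1, an atom whose bonds change. On the left-hand side it is two bonds from O5, the oxygen that moves across to the ring. On the right-hand side it belongs to the acid, a separate molecule from the epoxide.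

Structures are not part of the comparison: reactants and products are those optimised at B3LYP-D3(BJ)/def2-SVP for both levels; two reaction energies within 1.0 kcal/mol of each other are too close to call; otherwise the more negative one is named as the lower; gas phase and electronic energy are common to the four reaction energies; a reaction energy is, for both members, the difference between the separate, relaxed molecules of the two sides, left-hand side subtracted from right-hand side.

The methyl member has a reaction energy of -44.2 kcal/mol at B3LYP/def2-SVP, the trifluoromethyl member one of -47.7 kcal/mol, so that the trifluoromethyl member lies 3.5 kcal/mol lower.

The reaction energies at B3LYP-D3(BJ)/def2-SVP are -44.3 kcal/mol (the methyl member) and -47.9 kcal/mol (the trifluoromethyl member), so that the trifluoromethyl member lies 3.6 kcal/mol lower.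

On paper, the trifluoromethyl member's reaction forwards and the methyl member's backwards add up to an exchange, whose energy is the trifluoromethyl member's reaction energy less the methyl member's.

On going from B3LYP/def2-SVP to B3LYP-D3(BJ)/def2-SVP the reaction energy of the methyl member shifts by -0.1 kcal/mol, the one of the trifluoromethyl member by -0.2 kcal/mol: the difference goes from -3.5 kcal/mol to -3.6 kcal/mol, a change of 0.1 kcal/mol.

The count for this class covers 570 pairs built from 412 reactions: the median shift of a reaction energy is 0.1 kcal/mol in size, the median change of a difference 0.1 kcal/mol; eight in ten differences change by 0.2 kcal/mol or less; for the 315 pairs that can be ranked at B3LYP/def2-SVP, the ranking at B3LYP-D3(BJ)/def2-SVP is the same in 309, reversed in none and too close to call in 6; this pair is part of that count.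

Given a further pair from this class, the difference at B3LYP/def2-SVP serves as the estimate at B3LYP-D3(BJ)/def2-SVP, to within 0.2 kcal/mol eight times out of ten; in 309 of the 315 ranked pairs the lower member stays the same; in this class one reaction energy alone shifts no more than a difference changes: 0.1 kcal/mol against 0.1 kcal/mol in the median; agreement between the two settings is counted; the accuracy of either level is a separate matter.

Carried over unchanged, this pair's difference would be off by 0.1 kcal/mol, within the 0.2 kcal/mol allowed; the trifluoromethyl member stays the lower member, at B3LYP/def2-SVP and at B3LYP-D3(BJ)/def2-SVP.

How often such an estimate holds was counted on some computed cases of the class; for further cases it may hold less often.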